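Question: for the cycloaddition `C=C/[CH:1]=[N+:2](/C)[O-:9].NC(=O)[CH:5]=[CH2:8]>>C=C[C@H:1]1[N:2](C)[O:9][CH2:8][C@H:5]1C(N)=O`, describe the step from its structures and state how high its barrier comes out at each level of theory applied to it.

Answer. In `C=C/[CH:1]=[N+:2](/C)[O-:9]` the carbon C1 is doubly bonded to N2 and carries a vinyl group. N2 bears a methyl group and a formal positive charge, and its neighbour O9 bears the formal negative charge. In `NC(=O)[CH:5]=[CH2:8]` the alkene carbon C5 carries the primary amide group, while C8 is an unsubstituted methylene end. The product `C=C[C@H:1]1[N:2](C)[O:9][CH2:8][C@H:5]1C(N)=O` is a saturated ring of five atoms in which C1 is joined to C5 and O9 to C8. Two bonds form: C1-C5 is a new bond, and O9-C8 is a new bond. C1-N2 drops to a single bond, and C5-C8 drops to a single bond as well. The vinyl group on C1 and the amide group on C5 end up on neighbouring ring carbons, and both groups are drawn unchanged in the product.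

At the saddle point the reacting atoms form a ring of five atoms, and its shape is exo, with the amide carbonyl group s-trans to the reacting C5-C8 double bond. The saddle point and the minima on both sides were optimised at B3LYP-D3(BJ)/def2-SVP in the gas phase; every other level is a single point on those structures.

How high is the barrier, and what is the energy of reaction? As a convention, energies are given in electronic energy at B3LYP-D3(BJ)/def2-SVP in the gas phase, unless something else is named, and a barrier is counted from the separated molecules. The geometry's own level yields a 9.0 kcal/mol barrier in electronic energy above the separated molecules at B3LYP-D3(BJ)/def2-SVP in the gas phase. The ring closure comes with a reaction energy in electronic energy between the separate, relaxed molecules of the two sides at B3LYP-D3(BJ)/def2-SVP in the gas phase that comes to -24.9 kcal/mol.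

What does the same functional give when its dispersion term is left out? The calculation finds an 18.9 kcal/mol barrier in electronic energy above the separated molecules at B3LYP/def2-SVP//B3LYP-D3(BJ)/def2-SVP in the gas phase. On the part of that term, at B3LYP-D3(BJ)/def2-SVP, in electronic energy, the D3(BJ) dispersion term lowers the barrier, counted from the separated molecules, by 9.9 kcal/mol. With the other basis set, the result is an 18.5 kcal/mol barrier in electronic energy above the separated molecules at B3LYP/6-31G(d)//B3LYP-D3(BJ)/def2-SVP in the gas phase. In the comparison, set against B3LYP-D3(BJ)/def2-SVP, B3LYP/6-31G(d)//B3LYP-D3(BJ)/def2-SVP raises the barrier, counted from the separated molecules, by 9.5 kcal/mol, both in electronic energy in the gas phase.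

What do the three remaining levels give? Next comes a 10.7 kcal/mol barrier in electronic energy above the separated molecules at ωB97X-D/def2-SVP//B3LYP-D3(BJ)/def2-SVP in the gas phase. Here, set against B3LYP-D3(BJ)/def2-SVP, ωB97X-D/def2-SVP//B3LYP-D3(BJ)/def2-SVP raises the barrier, counted from the separated molecules, by 1.7 kcal/mol, both in electronic energy in the gas phase. Then there is an 11.4 kcal/mol barrier in electronic energy above the separated molecules at PBE0-D3(BJ)/def2-TZVP//B3LYP-D3(BJ)/def2-SVP in the gas phase. For this level, set against B3LYP-D3(BJ)/def2-SVP, PBE0-D3(BJ)/def2-TZVP//B3LYP-D3(BJ)/def2-SVP raises the barrier, counted from the separated molecules, by 2.4 kcal/mol, both in electronic energy in the gas phase. The final single point has a 10.9 kcal/mol barrier in electronic energy above the separated molecules at M06-2X/6-311+G(d,p)//B3LYP-D3(BJ)/def2-SVP in the gas phase. For it, set against B3LYP-D3(BJ)/def2-SVP, M06-2X/6-311+G(d,p)//B3LYP-D3(BJ)/def2-SVP raises the barrier, counted from the separated molecules, by 1.9 kcal/mol, both in electronic energy in the gas phase.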